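Take this reaction, `C[C:5]1=[C:7](N)C[C:9](=O)[O:1]1>>C[C:5](=[O:1])[C:7]1(N)C[C:9]1=O`, and read the groups on its reacting atoms: C5 carries a methyl group, C7 an amino group, and C9 a carbonyl oxygen. A carbon-carbon bond forms, a carbon-oxygen bond breaks, a carbon-oxygen single bond becomes a double bond and a carbon-carbon double bond becomes a single bond: this step and the other members of its class, steps that start from one molecule, taken from a public data set and computed anew, share this pattern of bonds. In the steps of one class the same bonds change and the same ones share an atom; the members have at most 10 non-hydrogen atoms. What are you looking at on the left? You have a five-membered ring, a cyclic ester, with O1 as its ring oxygen. O1 links C9 to C5, and C5 is doubly bonded to C7. A methylene carbon stands between C7 and C9, which makes C9 the carbonyl carbon of the ester. Which bonds change? Trace them round the atoms you have just named. C9-C7 forms, across the ring. C9-O1 breaks. C5-O1 rises to a double bond, and C5-C7 drops to a single bond. What do you have on the right? You have a new three-membered ring of C7, C9 and the methylene carbon, a cyclopropanone with its carbonyl at C9. C7 now bears the amino group and an acetyl group, whose carbonyl carbon is C5 and whose oxygen is O1. On geometries from B3LYP-D3(BJ)/def2-SVP throughout: electronic energies in the gas phase, with barriers from the minimum at the reactant end of the path. 54.9 kcal/mol at B3LYP/def2-SVP, 54.6 kcal/mol at B3LYP-D3(BJ)/def2-SVP: this step's barrier moves by -0.3 kcal/mol between the two. In its class, 82 steps computed alike, the same change comes to -0.6 kcal/mol in the median and to between -1.8 kcal/mol and -0.1 kcal/mol in eight of ten: this step lies inside that span. The class's median move, -0.6 kcal/mol, is smaller than the allowance, so it is the allowance that counts; take the barrier at B3LYP/def2-SVP of a next step computed alike and add the median of its class; the barrier at B3LYP-D3(BJ)/def2-SVP should lie within 1.2 kcal/mol of that: of the steps counted, eight of ten or more bear that out. This step's own barriers, 54.9 kcal/mol at B3LYP/def2-SVP and 54.6 kcal/mol at B3LYP-D3(BJ)/def2-SVP, differ by 0.3 kcal/mol; with the median added the sum reads 54.3 kcal/mol and misses by 0.3 kcal/mol: within the allowance. This step is itself among the 82 steps counted.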